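What can be read off the structures before any energy is known? One molecule, `Br[C:4]#[N+:5][O-:8]`, has a bromine on C4, and C4 is triple-bonded to N5, which carries O8. The other, `O=[N+]([O-])/[CH:2]=[CH:9]/C1CC1`, has a double bond between C2 and C9: C2 bears the nitro group and C9 bears the cyclopropyl group.

Which bonds can form? The two ends, C4 and O8, must each find an alkene carbon, and there are two ways to pair them. The nitro-bearing carbon at carbon path, `Br[C:4]#[N+:5][O-:8].O=[N+]([O-])/[CH:2]=[CH:9]/C1CC1>>O=[N+]([O-])[C@@H:2]1[C:4](Br)=[N:5][O:8][C@H:9]1C1CC1`, forms C4-C2 and O8-C9. The nitro-bearing carbon at oxygen path, `Br[C:4]#[N+:5][O-:8].O=[N+]([O-])/[CH:2]=[CH:9]/C1CC1>>O=[N+]([O-])[C@H:2]1[O:8][N:5]=[C:4](Br)[C@@H:9]1C1CC1`, forms C4-C9 and O8-C2. In either case C2-C9 drops to a single bond and C4-N5 drops to a double bond. On both paths the reacting atoms form a ring of five atoms at the transition state. The products are `O=[N+]([O-])[C@@H]1C(Br)=NO[C@H]1C1CC1` and `O=[N+]([O-])[C@H]1ON=C(Br)[C@@H]1C1CC1`: the former has the nitro group on the ring carbon beside the bromine-bearing carbon, and the latter has it on the ring carbon attached to oxygen.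

What might one guess from these drawings alone? The forecaster reasoned that O8 would be the nucleophilic end and C4 the electrophilic end. It reasoned that the nitro group would make C9 the most electron-poor alkene carbon. The forecaster argued that the largest orbital coefficients should be matched, with O8 bonding to C9 and C4 bonding to C2. The forecaster thought that the other pairing would bring the two electron-poor carbons C4 and C9 together in a mismatched arrangement. The forecaster expected that the nitro-bearing carbon at carbon path would have the lower barrier and that the gap would be moderate.

Energies are given in electronic energy at ωB97M-V/def2-TZVP//B3LYP-D3(BJ)/def2-SVP in the gas phase, unless something else is named, and a barrier is counted from the separated molecules. On the order of the two barriers, the blind forecast that the nitro-bearing carbon at carbon path would have the lower barrier holds: the barrier in electronic energy above the separated molecules at ωB97M-V/def2-TZVP//B3LYP-D3(BJ)/def2-SVP in the gas phase on the nitro-bearing carbon at oxygen path, 11.6 kcal/mol, is higher than that on the nitro-bearing carbon at carbon path, 9.8 kcal/mol. The blind forecast of 2.5 kcal/mol for the gap by which the nitro-bearing carbon at carbon path would lie below the other, both barriers taken in electronic energy above the separated molecules at ωB97M-V/def2-TZVP//B3LYP-D3(BJ)/def2-SVP in the gas phase, came out 0.7 kcal/mol too large, which counts as a hit.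

What exactly separates the two barriers? In the calculation, the barrier in electronic energy above the separated molecules at ωB97M-V/def2-TZVP//B3LYP-D3(BJ)/def2-SVP in the gas phase of the nitro-bearing carbon at carbon path lies 1.8 kcal/mol below that of the nitro-bearing carbon at oxygen path. With these two paths compared, the nitro-bearing carbon at carbon path is favoured over the nitro-bearing carbon at oxygen path, of the paths computed.

What has to be known about the two transition states themselves? The measures need defining: the bond orders are of Wiberg's kind, in the IAO basis and the charges are IAO charges, at B3LYP-D3(BJ)/def2-SVP. Where along the way does each saddle point stand? The transition state is early in both paths. The two paths are about the same in the mean share of their change in bond order that the two forming bonds have made and the charge on C4, all at the transition state.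

How evenly, then, do the two forming bonds advance on each path? The synchronicity at the transition state of the nitro-bearing carbon at carbon path, 0.94, is larger than that at the transition state of the nitro-bearing carbon at oxygen path, 0.78. For the two new bonds of one path the optimised structures give a plain answer: C4-C2 and O8-C9 are about equally far along at the transition state of the nitro-bearing carbon at carbon path.

And what of the atoms that meet? At the oxygen end, the charge on O8 at the transition state of the nitro-bearing carbon at carbon path, -0.30 e, is more negative than that at the transition state of the nitro-bearing carbon at oxygen path, -0.27 e. On the alkene side, C2 and C9 carry a charge of -0.14 e on C2 at the transition state of the nitro-bearing carbon at carbon path and a charge of -0.06 e on C9. Turning to the other path, C9 and C2 carry a charge of -0.11 e on C9 at the transition state of the nitro-bearing carbon at oxygen path and a charge of -0.09 e on C2.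

Where does each path end? The reaction energy in electronic energy between the separate, relaxed molecules of the two sides at ωB97M-V/def2-TZVP//B3LYP-D3(BJ)/def2-SVP in the gas phase on the nitro-bearing carbon at carbon path, -52.5 kcal/mol, is higher than that on the nitro-bearing carbon at oxygen path, -55.4 kcal/mol.

One check remains for a sceptic: how do the barriers look at the method that produced the geometries? The barrier in electronic energy above the separated molecules at B3LYP-D3(BJ)/def2-SVP in the gas phase on the nitro-bearing carbon at carbon path, 5.1 kcal/mol, is lower than that on the nitro-bearing carbon at oxygen path, 6.7 kcal/mol.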